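`CC[N:7]=[N+:2]=[N-:4].COCC[C:3]#[CH:8]>>CC[n:7]1[n:2][n:4][cH:8][c:3]1CCOC`

`C=CC[N:7]=[N+:2]=[N-:4].COCC[C:3]#[CH:8]>>C=CC[n:7]1[n:2][n:4][cH:8][c:3]1CCOC`

One class holds both reactions shown: taken from left to right as drawn, either one is a 1,3-dipolar cycloaddition of an azide to an alkyne.

Notes to self, starting with what both reactions share. The ethyl member and the allyl member have the same alkyne on the left: C3 and C8 are joined by a triple bond, C8 carries a hydrogen, and C3 carries a two-carbon chain ending in a methoxy group. Beside it on the left stands an azide, a chain of N7, N2 and N4, with N4 at the open end and N7 bearing the changed group. On the right there is one molecule, built on a five-membered ring that runs N7, N2, N4, C8, C3 and closes back on N7.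

The right-hand side has two new bonds: N7-C3 and N4-C8. Gone as drawn are the triple bond between C3 and C8, the two cumulated double bonds along the azide chain, and the formal charges on N2 and N4. Those atoms remain joined as ring neighbours.

The changed group: ethyl in the ethyl member, allyl in the allyl member. On both sides it sits directly on N7, an atom whose bonds change, attached through a methylene carbon. In allyl, that methylene carbon separates N7 from a carbon-carbon double bond at the end of the group.

Neither the level nor the medium changes: each number is a reaction energy at B3LYP-D3(BJ)/def2-SVP in the gas phase; one definition serves both members: right-hand side less left-hand side, taken between the separate, relaxed molecules of the two sides; lower means further towards the negative; at 1.0 kcal/mol or less apart, two reaction energies are too close to call; reactants and products keep the structures optimised at B3LYP-D3(BJ)/def2-SVP, where their harmonic frequencies are computed as well; in the free energies the temperature is 298.15 K and each molecule is an ideal gas at 1 atm; two molecules end as one in both reactions: translation and rotation are given up for vibration, a loss of entropy that the free energy counts and the electronic energy does not.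

The ethyl member's reaction energy in electronic energy amounts to -77.4 kcal/mol, the allyl member's to -76.2 kcal/mol, so that the ethyl member lies 1.2 kcal/mol lower.

In free energy the reaction energy of the ethyl member is -58.1 kcal/mol and that of the allyl member -57.3 kcal/mol: a difference of 0.8 kcal/mol, too close to call.

The difference, the allyl member's reaction energy less the ethyl member's, is itself a reaction energy: that of a formal exchange, the allyl member's reaction run forwards and the ethyl member's run backwards.

The ethyl member's reaction energy shifts by +19.3 kcal/mol between electronic energy and free energy; the allyl member's shifts by +18.9 kcal/mol; the difference between the two changes by 0.4 kcal/mol, from +1.2 kcal/mol to +0.8 kcal/mol.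

In this class, where 420 pairs of 327 reactions are counted, by size, reaction energies shift by 18.2 kcal/mol in the median and differences change by 0.4 kcal/mol; eight in ten differences change by no more than 0.8 kcal/mol; a lower member can be named in electronic energy in 264 pairs: in free energy the same member is lower in 225, the other in none, and the call is too close in 39; this pair was itself counted.

For one more pair from the class, estimate the difference in free energy by the one in electronic energy; eight times out of ten the two lie within 0.8 kcal/mol; of the 264 ranked pairs the ranking survives in 225; for a single reaction energy the median shift is 18.2 kcal/mol, two times the difference's 0.4 kcal/mol or more; what is measured is the change of the kind of energy, not the error of the harmonic treatment.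

This pair: a change of 0.4 kcal/mol in the difference, within the 0.8 kcal/mol that covers eight pairs in ten; and a ranking is possible in electronic energy (the ethyl member lower) but not in free energy.

How often such an estimate holds was counted on some computed cases of the class; for further cases it may hold less often.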